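The forecaster thought of a very reactive radical and a ring with two oxygen donors in `CCN(CC)C(=O)/C=C/c1cc2[c:1]([cH:8][cH:6]1)OCO2.F[C:3](F)F>>CCN(CC)C(=O)/C=C/C1=CC2=[C:1](OCO2)[C@@H:8]([C:3](F)(F)F)[CH:6]1`. The reaction is an addition of a small carbon radical to a carbon of a six-membered aromatic ring. The substrate is `CCN(CC)C(=O)/C=C/c1[cH:6][cH:8][c:1]2c(c1)OCO2`, and its partner is the trifluoromethyl radical `F[C:3](F)F`. In the substrate a six-membered ring is fused to a five-membered ring that holds two oxygens. The six-membered ring also carries a side chain with a carbon-carbon double bond, ending in a diethylamide group, and this side chain is drawn unchanged on both sides. C8 bears hydrogen and lies between C6 and C1. C1 carries one oxygen of the five-membered ring, and C6 is bonded to the ring carbon that bears the side chain. One bond forms, C8-C3, and none breaks. In the product, drawn with the unpaired electron on C6, C8 carries both hydrogen and the trifluoromethyl group, and C6-C8 and C8-C1 drop to single bonds.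

The forecaster pictured the radical as strongly electrophilic, and it expected the electron-rich ring to meet it with a small electronic barrier. It reasoned that the oxygen on C1 could donate into the radical at the transition state. The forecaster judged that the cost of joining two separate species would dominate the free energy barrier. It reasoned that this cost and the small electronic part would set the height of the barrier. The forecaster reasoned that a strongly exothermic step would have an early transition state. The forming bond should therefore be long there, well beyond its final length.

All is gas phase and free energy (298 K, 1 atm, low modes after Grimme), with the separated molecules as the zero, where nothing else is named. The source of geometries and energies is the neural network potential OrbMol v2. For the addition to C8 the calculation finds a 15.1 kcal/mol barrier. The blind forecast of 10.5 kcal/mol for the barrier came out 4.6 kcal/mol too low. The step as a whole has a -8.8 kcal/mol reaction energy, between the separate, relaxed molecules of the two sides. Only one starting conformer was followed.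

The ring of the substrate has C6-C8 at 1.40 Å at the reactant end of the path and C8-C1 at 1.37 Å at the reactant end of the path. The same two bonds appear as C6-C8 at 1.42 Å at the transition state and C8-C1 at 1.40 Å at the transition state. Then come C6-C8 at 1.51 Å at the product end of the path and C8-C1 at 1.48 Å at the product end of the path. The new bond shows C8-C3 at 1.53 Å at the product end of the path and C8-C3 at 2.18 Å at the transition state. The forecast of 2.33 Å for C8-C3 came out 0.15 Å too long. The potential's training target was ωB97M-V/def2-TZVPD, which it reproduces approximately. To match DFT on steps of this kind, the energy of the separated reactants was raised by four tenths of a kcal/mol.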